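`C/[C:6]([CH3:2])=[CH:4]/[CH:7]=[N:9]/c1cccc(C(F)(F)F)c1>>C[C:6](=[CH2:2])/[CH:4]=[CH:7]\[NH:9]c1cccc(C(F)(F)F)c1`

`C/[C:6]([CH3:2])=[CH:4]/[CH:7]=[N:9]/C1CC1>>C[C:6](=[CH2:2])/[CH:4]=[CH:7]\[NH:9]C1CC1`

The two reactions drawn here belong to one class: read from left to right, each is a [1,5] sigmatropic shift of hydrogen from a methyl group, cis to the imine carbon and facing the lone pair of nitrogen, to the nitrogen of a 1-azadiene, giving a dienamine.

Same in the 3-(trifluoromethyl)phenyl member and the cyclopropyl member: the chain running from C2 through C6, C4 and C7 to N9, and every bond change on it. Each reactant is an imine whose carbon, C7, is joined to C4. C4 is double-bonded to C6, and C6 carries two methyl groups. One of those methyls is C2, which holds the transferred hydrogen, H2. The other methyl stays a methyl on both sides of the arrow. N9 is double-bonded to C7 and carries one substituent.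

Bond changes, told once for both reactions: H2-C2 breaks and H2-N9 forms. Along the chain, C2-C6 rises to a double bond, C6-C4 drops to a single bond, C4-C7 rises to a double bond, and C7-N9 drops to a single bond.

The group on N9 is the one thing that differs between the members. It sits directly on a reacting atom, the one that takes up H2. The 3-(trifluoromethyl)phenyl member has a six-membered phenyl ring there, with the trifluoromethyl group meta to the ring carbon bonded to nitrogen. The cyclopropyl member has a three-membered carbon ring, attached through one ring carbon.

Each product has C2 as a terminal methylene on C6, and a C4-C7 double bond with C6 and N9 cis across it. N9 ends up bearing the former H2, C7 and the varied group.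

A gap is called only where it is larger than 1.0 kcal/mol; the geometries come from B3LYP-D3(BJ)/def2-SVP for both levels; all barriers here are electronic energies in the gas phase; for either member a barrier is the height above the reactant at its lowest located minimum.

For the 3-(trifluoromethyl)phenyl member the barrier at B3LYP-D3(BJ)/def2-SVP is 25.3 kcal/mol, for the cyclopropyl member it is 28.6 kcal/mol; the gap is 3.3 kcal/mol, and the lower barrier is the 3-(trifluoromethyl)phenyl member's.

The 3-(trifluoromethyl)phenyl member's barrier stands at 29.2 kcal/mol and the cyclopropyl member's at 32.4 kcal/mol at ωB97M-V/def2-TZVP; the gap is 3.2 kcal/mol, and the lower barrier is the 3-(trifluoromethyl)phenyl member's.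

Set against B3LYP-D3(BJ)/def2-SVP, ωB97M-V/def2-TZVP moves the 3-(trifluoromethyl)phenyl member's barrier by +3.9 kcal/mol and the cyclopropyl member's by +3.8 kcal/mol; with its sign, as the cyclopropyl member's barrier less the 3-(trifluoromethyl)phenyl member's, the gap reads +3.3 kcal/mol and then +3.2 kcal/mol: a move of 0.1 kcal/mol.

Among 59 counted pairs that 47 reactions of the class form, the sizes of the moves have these medians: 3.9 kcal/mol for a barrier, 0.3 kcal/mol for a gap; for eight of ten gaps the move is 0.8 kcal/mol or less; of the 44 pairs whose gap is called at B3LYP-D3(BJ)/def2-SVP, the order at ωB97M-V/def2-TZVP is the same in 39, the reverse in none and too close to call in 5; this pair is one of those counted.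

If a further pair of this class is in question, what the gap is at B3LYP-D3(BJ)/def2-SVP serves as the estimate at ωB97M-V/def2-TZVP, and eight of ten stay within 0.8 kcal/mol of that; a barrier by itself moves by 3.9 kcal/mol in the median, at least twice as far as a gap (0.3 kcal/mol); the 0.8 kcal/mol comes from the spread of the gaps' moves and says nothing of the error of either level.

The gap of this pair moves by 0.1 kcal/mol, which lies within the 0.8 kcal/mol that covers eight cases of ten; the pair's order holds: the 3-(trifluoromethyl)phenyl member has the lower barrier at B3LYP-D3(BJ)/def2-SVP and at ωB97M-V/def2-TZVP.

How often such an estimate holds was counted on some computed cases of the class; for further cases it may hold less often.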